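Two ketenes meet here, drawn with labels on the atoms that react: `CC(C)=[C:9]=[O:6].CC[C:8](C)=[C:3]=O>>CC[C@@:8]1(C)[C:9](=C(C)C)[O:6][C:3]1=O`. Start with the left partner. C9 is the middle carbon of its ketene unit, double-bonded to O6 on one side and, on the other, to a carbon that carries two methyl groups. In the right partner, C3 holds the same middle position, with its own oxygen on one side and C8 on the other. C8 carries one methyl group and one ethyl group.

Now compare the two sides of the arrow. Two bonds form, C8-C9 and C3-O6. C8-C3 drops to a single bond, and C9-O6 drops to a single bond. The product is drawn with a four-membered ring that contains one oxygen. A carbonyl group stays on that ring, and a carbon-carbon double bond to the dimethyl-bearing carbon sits outside it. The step drawn here, read from left to right, is a [2+2] cycloaddition of two ketenes to a 4-alkylidene beta-lactone (the diketene type).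

How high is the climb from the two ketenes to the saddle point? Is that one number, or does it move when the energies come from another method? And what energy separates the two ends of the path?

Before any number comes the convention: what follows is electronic energy at ωB97M-V/def2-TZVP on geometries from B3LYP-D3(BJ)/def2-SVP in the gas phase wherever nothing else is named, with each barrier counted from the separated molecules. The step has to clear a barrier of 23.4 kcal/mol in electronic energy above the separated molecules at ωB97M-V/def2-TZVP//B3LYP-D3(BJ)/def2-SVP in the gas phase.

A barrier is a difference between two energies, and those energies come from a chosen method. The geometries can stay untouched while the method changes. Keeping the structures of the saddle point and of the minima on both sides as B3LYP-D3(BJ)/def2-SVP gave them, the barrier in electronic energy above the separated molecules in the gas phase is 21.3 kcal/mol at B3LYP-D3(BJ)/def2-SVP, 20.3 kcal/mol at B3LYP-D3(BJ)/6-31G(d), 21.9 kcal/mol at M06-2X/6-31G(d), 22.7 kcal/mol at ωB97X-D/def2-SVP and 23.4 kcal/mol at ωB97M-V/def2-TZVP.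

Each of these can also be read as a shift from the method that produced the geometries. Take the shifts one at a time. In electronic energy in the gas phase, the change from B3LYP-D3(BJ)/def2-SVP to B3LYP-D3(BJ)/6-31G(d)//B3LYP-D3(BJ)/def2-SVP moves the barrier, counted from the separated molecules, by 1.0 kcal/mol, which counts as about the same. Next, in electronic energy in the gas phase, the change from B3LYP-D3(BJ)/def2-SVP to M06-2X/6-31G(d)//B3LYP-D3(BJ)/def2-SVP moves the barrier, counted from the separated molecules, by 0.5 kcal/mol, which counts as about the same. Then, in electronic energy in the gas phase, the change from B3LYP-D3(BJ)/def2-SVP to ωB97X-D/def2-SVP//B3LYP-D3(BJ)/def2-SVP raises the barrier, counted from the separated molecules, by 1.4 kcal/mol.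

That leaves the far end of the step, the four-membered ring itself. The step comes with a reaction energy in electronic energy between the minima at the two ends of the path at B3LYP-D3(BJ)/def2-SVP in the gas phase that comes to -30.4 kcal/mol. Beside it stands a reaction energy in electronic energy between the minima at the two ends of the path at ωB97M-V/def2-TZVP//B3LYP-D3(BJ)/def2-SVP in the gas phase that comes to -33.3 kcal/mol.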